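A: Start from the drawing, `C[C:4]1([N:6]=[N+:8]=[CH-:1])[N:3]=[C:2]1N`. C4 sits in a three-membered ring with N3 and C2. It carries a methyl group and a chain that runs N6, N8, C1, with a formal positive charge on N8 and a formal negative charge on C1. C2 bears an amino group and is drawn with a double bond to N3.

B: And the product?

A: `C[c:4]1[n:6][n:8][cH:1][c:2](N)[n:3]1`, a six-membered ring. C2-C1 forms and C2-C4 breaks, so C2 moves from C4 to the end of the chain.

B: What would one expect from the structures alone?

A: The forecaster reasoned that C1 is the nucleophile and C2 the electrophile. It reasoned that the small ring should open readily once C1 approaches. The barrier should therefore be small, though the forecaster thought that donation from the amino group would keep it from vanishing. The new bond was expected to be still long at the saddle point. The breaking bond was expected to have stretched appreciably, so the scission should run in front.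

B: Then the geometry. Where do the two bonds stand?

A: The reacting atoms form a ring of five atoms there, and the optimised structure has lengths of 2.15 Å for C2-C1 and 1.56 Å for C2-C4 at the transition state.

B: For the new bond, then: the forecast of 2.20 Å for C2-C1 came out 0.05 Å too long, which counts as a hit.

A: The forecast of 1.95 Å for C2-C4 came out 0.39 Å too long. For reference, the ring bond starts from a C2-C4 distance of 1.44 Å at the reactant end of the path.

B: How far has each come in bond order?

A: A convention before that: bond orders are Wiberg bond orders in the IAO basis and charges are IAO charges, at B3LYP-D3(BJ)/def2-SVP. By that count C2-C1 has made 24% of its change in bond order at the transition state, and C2-C4 has made 18% of its change in bond order.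

B: Which motion carries the system over the top?

A: The mode has a single imaginary frequency of 470i cm-1, and C2-C1 makes up 88% of the stretching of the two forming and breaking bonds in the imaginary mode.

B: What about the sequence?

A: Along the path C2-C1 and C2-C4 change together. On the question of rank, the blind forecast that C2-C4 would be further along than C2-C1 at the transition state is one that the numbers lean against: they put C2-C1 ahead, though not by enough on every measure for a firm call.

B: Now the energies. How are they counted?

A: Like this: unless something else is named, an energy here is an electronic energy at M06-2X/def2-TZVP on geometries from B3LYP-D3(BJ)/def2-SVP in the gas phase, and a barrier is counted from the minimum at the reactant end of the path. The climb comes out as a barrier of 20.4 kcal/mol in electronic energy above the minimum at the reactant end of the path at M06-2X/def2-TZVP//B3LYP-D3(BJ)/def2-SVP in the gas phase.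

B: As to that height, the blind forecast of 12.0 kcal/mol for the barrier in electronic energy above the minimum at the reactant end of the path at M06-2X/def2-TZVP//B3LYP-D3(BJ)/def2-SVP in the gas phase came out 8.4 kcal/mol too low.

A: And the step ends with a reaction energy in electronic energy between the minima at the two ends of the path at M06-2X/def2-TZVP//B3LYP-D3(BJ)/def2-SVP in the gas phase that comes to -83.5 kcal/mol.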